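`CC[C:8](CC)=[C:2]=O.[CH:9]#[CH:5]`

Two ethyl groups sit on C8 of the ketene `CC[C:8](CC)=[C:2]=O`, and its neighbour C2 is double-bonded to C8 on one side and to oxygen on the other. C9 and C5 of the alkyne `[CH:9]#[CH:5]` each bear one hydrogen. The reaction as drawn is `CC[C:8](CC)=[C:2]=O.[CH:9]#[CH:5]>>CC[C:8]1(CC)[C:2](=O)[CH:9]=[CH:5]1`. The step drawn here, read from left to right, is a [2+2] cycloaddition of a ketene with an alkyne to a cyclobutenone. Two bonds form between the partners: C8-C5 joins the ethyl-bearing carbon to one alkyne carbon, and C2-C9 joins the carbonyl carbon to the other. C8-C2 drops to a single bond. C9-C5 is triple in the alkyne and double in the product. The product `CC[C:8]1(CC)[C:2](=O)[CH:9]=[CH:5]1` holds a four-membered ring of C8, C2, C9 and C5. In it C8 is bonded to four carbons, two of them in the ethyl groups, and C2 is a ketone carbon. Barriers are told in electronic energy, at B3LYP-D3(BJ)/def2-SVP; barriers are heights above the separated molecules; every structure stays as optimised in the gas phase; a solvent model changes the energy alone. This step's barrier stands at 24.6 kcal/mol in the gas phase and at 22.7 kcal/mol in a conductor-like polarizable continuum model of acetonitrile, a shift of -1.9 kcal/mol with the change of medium. Across the 80 steps counted in this class, the median shift of the barrier is -1.7 kcal/mol; eight of ten lie between -3.2 kcal/mol and -0.4 kcal/mol; this step, itself counted, lies within that span. Where a further step of this class comes in, its barrier in the gas phase less 1.7 kcal/mol stands for the one in the conductor-like model of acetonitrile, the margin being 1.5 kcal/mol, the span's greatest distance from the median; the margin is as wide as the shift scatters in the class and says nothing of a model's accuracy; more than half of the median shift is margin here (1.5 kcal/mol of 1.7 kcal/mol): the direction carries to a further step, the size much less so. For the step at hand, 24.6 kcal/mol less 1.7 kcal/mol gives 22.9 kcal/mol; the barrier computed in the conductor-like model of acetonitrile is 22.7 kcal/mol, so that 0.2 kcal/mol lies between the two, inside the margin; had nothing been taken off, 1.9 kcal/mol would lie between the two. This step's gas-phase barrier is better taken from ωB97M-V/def2-TZVP, which on the same geometries gives 32.9 kcal/mol.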